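`COc1cccc([C:2](=[O:5])/[CH:1]=[C:7](/C)[O:3][SiH3:6])c1`

The one place that changes in this series is the group on C2, the carbonyl carbon of the starting ketone. Seven aryl groups are tried there: 3-methoxyphenyl, 3,5-difluorophenyl, 3-(trifluoromethyl)phenyl, 4-nitrophenyl, 4-acetylphenyl, 2-methoxyphenyl and pentafluorophenyl. Everything else stays put: a methyl group on C7, a hydrogen on C1 and a silyl group on O3.

Take the 3-methoxyphenyl member as the worked case: `COc1cccc([C:2](=[O:5])/[CH:1]=[C:7](/C)[O:3][SiH3:6])c1>>COc1cccc(/[C:2]([O:5][SiH3:6])=[CH:1]/[C:7](C)=[O:3])c1`. Read from left to right, the silyl group walks from O3 across to O5, and the chain that carries it runs O5, C2, C1, C7, O3. One bond forms, O5-Si6, and one breaks, O3-Si6. Inside the chain, C2-C1 rises to a double bond, C7-O3 rises to a double bond, O5-C2 drops to a single bond and C1-C7 drops to a single bond. Nothing leaves and nothing comes in. The product is again a ketone carrying a silyl enol ether, with the two ends swapped: the carbonyl now stands next to the methyl group, and the silylated oxygen stands on the carbon that bears the aryl ring.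

The varied ring is bonded directly to C2, and C2 carries O5, the oxygen that takes up the silicon. The substituents themselves stand outside the chain, out on the ring. Sorted by where they sit, counted from the ring carbon bonded to C2, the members fall into three lots. The 3-methoxyphenyl, 3-(trifluoromethyl)phenyl and 3,5-difluorophenyl members carry their groups meta. The 4-nitrophenyl and 4-acetylphenyl members carry theirs para. The 4-acetylphenyl member has a second carbonyl on its ring, and no bond to that group changes. The 2-methoxyphenyl member, `COc1ccccc1[C:2](=[O:5])/[CH:1]=[C:7](/C)[O:3][SiH3:6]`, has its methoxy group ortho, right next to the ring carbon bonded to C2. The pentafluorophenyl member, `C/C(=C/C(=O)c1c(F)c(F)c(F)c(F)c1F)O[SiH3]`, has a fluorine on every free ring position, the two ortho positions included.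

That sorting raises plain questions. How high is the climb for the silyl group? Does moving a group from meta to para shift it? What happens with something ortho?

For the energies that come next, note that unless something else is named, an energy here is an electronic energy at ωB97M-V/def2-TZVP on geometries from B3LYP-D3(BJ)/def2-SVP in the gas phase, and a barrier is counted from the minimum at the reactant end of the path. Start with two of the meta rings. The barrier in electronic energy above the minimum at the reactant end of the path at ωB97M-V/def2-TZVP//B3LYP-D3(BJ)/def2-SVP in the gas phase for the 3-methoxyphenyl member, 4.5 kcal/mol, and that for the 3,5-difluorophenyl member, 4.9 kcal/mol, are about the same. The third meta ring goes beside one of the para rings: the barrier in electronic energy above the minimum at the reactant end of the path at ωB97M-V/def2-TZVP//B3LYP-D3(BJ)/def2-SVP in the gas phase for the 3-(trifluoromethyl)phenyl member, 4.7 kcal/mol, and that for the 4-nitrophenyl member, 4.9 kcal/mol, are about the same. The other para ring, the one with the second carbonyl, shows a barrier of 4.5 kcal/mol in electronic energy above the minimum at the reactant end of the path at ωB97M-V/def2-TZVP//B3LYP-D3(BJ)/def2-SVP in the gas phase for the 4-acetylphenyl member. Now the two rings with something ortho. The lowest barrier in electronic energy above the minimum at the reactant end of the path at ωB97M-V/def2-TZVP//B3LYP-D3(BJ)/def2-SVP in the gas phase in the series is 3.4 kcal/mol, for the 2-methoxyphenyl member. The ring fluorinated all round comes in at a barrier of 5.9 kcal/mol in electronic energy above the minimum at the reactant end of the path at ωB97M-V/def2-TZVP//B3LYP-D3(BJ)/def2-SVP in the gas phase for the pentafluorophenyl member. Over the whole set the calculation finds a range of 2.5 kcal/mol between the lowest and the highest value of the barrier in electronic energy above the minimum at the reactant end of the path at ωB97M-V/def2-TZVP//B3LYP-D3(BJ)/def2-SVP in the gas phase in the series.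

Does the reaction energy change along with the barrier? In rising order of the reaction energy in electronic energy between the minima at the two ends of the path at ωB97M-V/def2-TZVP//B3LYP-D3(BJ)/def2-SVP in the gas phase: the pentafluorophenyl member, -0.1 kcal/mol, and the 4-acetylphenyl member, 0.1 kcal/mol, and the 4-nitrophenyl member, 0.2 kcal/mol, and the 3,5-difluorophenyl member, 0.3 kcal/mol, and the 2-methoxyphenyl member, 0.4 kcal/mol, and the 3-(trifluoromethyl)phenyl member, 0.4 kcal/mol, and the 3-methoxyphenyl member, 0.5 kcal/mol, about the same.

Next comes the transition state itself, with the silicon standing between O3 and O5. Bond orders are Wiberg bond orders in the IAO basis, at B3LYP-D3(BJ)/def2-SVP. Where on the path does that structure lie? The transition state is central in all seven members. How far have the two bonds to silicon come in the two rings with ortho groups? On average the two forming and breaking bonds stand at 50% of their change in bond order at the transition state of the 2-methoxyphenyl member. For the ring fluorinated all round, on average the two forming and breaking bonds stand at 49% of their change in bond order at the transition state of the pentafluorophenyl member. The distances to silicon in that same structure are worth a look: O5-Si6 at the transition state of the pentafluorophenyl member, 1.90 Å, and O3-Si6, 1.90 Å, are about the same. Back on the ring with the ortho methoxy group, O5-Si6 at the transition state of the 2-methoxyphenyl member, 1.89 Å, and O3-Si6, 1.89 Å, are about the same.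

One more quantity remains: how evenly do the bonds change at that point, lot by lot? Among the meta rings the optimised structures have a synchronicity of 0.80 at the transition state of the 3-methoxyphenyl member, a synchronicity of 0.80 at the transition state of the 3,5-difluorophenyl member and a synchronicity of 0.80 at the transition state of the 3-(trifluoromethyl)phenyl member. The para rings carry a synchronicity of 0.79 at the transition state of the 4-nitrophenyl member and a synchronicity of 0.80 at the transition state of the 4-acetylphenyl member. The two rings with ortho groups stand at a synchronicity of 0.83 at the transition state of the 2-methoxyphenyl member and a synchronicity of 0.78 at the transition state of the pentafluorophenyl member.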